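Which bonds have to be made and broken, named by their atom labels, in `CC/[C:5](=[C:7](\C)[N-:10][N+:3]#[C:6]C)[CH3:1]>>CC[C:5](/[C:7](C)=[N:10]\[N:3]=[CH:6]\C)=[CH2:1]`?

As drawn, from left to right, this step is a [1,6] shift of hydrogen from a methyl group, cis to the dipole on the far carbon of the vinyl group, to the nitrile carbon of an N-vinyl nitrile imine, giving an azine. This shift is one of two rival steps of this nitrile imine, and this calculation does not show it to beat the other, ring closure to a 4H-pyrazole.

One bond is made and one is broken: H1-C6 is new on the product side, and H1-C1 is gone. H1 passes from C1 to C6, the two ends of the chain C1, C5, C7, N10, N3, C6.

What is the molecule on the left? It is neutral overall, with a formal positive charge on N3 and a formal negative charge on N10. C6 carries a methyl group and is triply bonded to N3, and N10 joins N3 to the vinyl carbon C7.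

What stands at the vinyl carbons? C7 bears a methyl group beside N10. C5 bears an ethyl group and C1, the methyl carbon that carries H1.

What is the molecule on the right? It has no formal charges. C1 is a methylene end with two hydrogens, and C6 bears the former H1, a methyl group and N3.

Which bonds differ in drawn order between the two sides? C1-C5 is single on the left and double on the right, C5-C7 is double on the left and single on the right, C7-N10 is single on the left and double on the right, and N3-C6 is triple on the left and double on the right.

The two levels differ in how the energy is computed, not in the structures: the geometries are those of B3LYP-D3(BJ)/def2-SVP; a reaction energy is the difference between the reactant and the product, each at its lowest located minimum; the comparison is of electronic energies in the gas phase. From M06-2X/def2-TZVP to ωB97M-V/def2-TZVP this step's reaction energy goes from -24.3 kcal/mol to -28.0 kcal/mol: the reaction energy shifts by -3.7 kcal/mol. For this class (99 counted steps), the same change of level shifts the reaction energy by -3.7 kcal/mol in the median, by -5.1 kcal/mol to -2.9 kcal/mol in eight of ten; this step, one of those counted, lies inside that span. As to a further step of the class, the estimate of the reaction energy at ωB97M-V/def2-TZVP is the value at M06-2X/def2-TZVP less 3.7 kcal/mol, with a margin of 1.4 kcal/mol, as far as that span reaches from the median; it is the shift's spread that the margin measures: how near either level comes to the true value is another matter. On this step -24.3 kcal/mol less 3.7 kcal/mol gives -28.0 kcal/mol, which is the value computed at ωB97M-V/def2-TZVP to the tenth; without the median shift the two values lie 3.7 kcal/mol apart.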